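`N1[N:6]([N:1]=[CH2:9])[CH2:5]1.[H][H]`

Six atoms make the ring in which the bonds change: Ha, Hb, C9, N1, N6 and C5. I write the reaction down as drawn: `N1[N:6]([N:1]=[CH2:9])[CH2:5]1.[H][H]>>N(/[N:6]=[N:1]/[CH3:9])[CH3:5]`.

I read the left side. One partner is a molecule of hydrogen, Ha bonded to Hb. The other partner has a three-membered ring of C5, N6 and one unlabelled nitrogen. N6 carries N1 outside that ring, and N1 holds a double bond to the methylene end C9. I read the right side. The three-membered ring is gone, and I see an open chain of five heavy atoms. The unlabelled nitrogen stays bonded to C5 and to N6. C5 and C9 each carry two hydrogens on the left and three on the right.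

Now I list the changes. C5-Ha forms. C9-Hb forms. Ha-Hb breaks. C5-N6 breaks. C9-N1 drops to a single bond. N6-N1 rises to a double bond. That makes two bonds that form and two that break. Ha goes to C5, and Hb goes to C9. I commit to that ledger and turn to the path.

I need my conventions in place. What follows is electronic energy at B3LYP-D3(BJ)/def2-SVP in the gas phase wherever nothing else is named, with each barrier counted from the complex of the two partners. Also, the bond orders are of Wiberg's kind, in the IAO basis and the charges are IAO charges.

I watch C5-Ha and C9-Hb here, with Ha-Hb and C5-N6 beside them: at 27% of the stretch of the path in which the bonds change the electronic energy at B3LYP-D3(BJ)/def2-SVP in the gas phase is 31.6 kcal/mol above the complex of the two partners, with C5-Ha at 1.87 Å (bond order 0.09), C9-Hb at 1.85 Å (0.10), Ha-Hb at 0.77 Å (0.85), C5-N6 at 1.69 Å (0.79).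

Where does the transition state lie? The transition state comes at 56% of the stretch of the path in which the bonds change, and judged by how far the bond changes have come, the transition state is central.

How high is it? The calculation finds a 44.4 kcal/mol barrier in electronic energy above the complex of the two partners at B3LYP-D3(BJ)/def2-SVP in the gas phase. Beside it stands a 51.5 kcal/mol barrier in electronic energy above the complex of the two partners at ωB97M-V/def2-TZVP//B3LYP-D3(BJ)/def2-SVP in the gas phase.

Do C9-Hb and C5-Ha change together or one after the other? Along the path C9-Hb and C5-Ha change together.

Which of those two has come further at the transition state? C9-Hb and C5-Ha are about equally far along at the transition state.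

And the two bonds that break, Ha-Hb and C5-N6? Ha-Hb and C5-N6 are about equally far along at the transition state.

I note the overall form of the path. The path runs in one stage.

Now I pass the saddle point and read the same four bonds again, C5-Ha, C9-Hb, Ha-Hb and C5-N6: at 97% of the stretch of the path in which the bonds change the electronic energy at B3LYP-D3(BJ)/def2-SVP in the gas phase is 0.0 kcal/mol above the complex of the two partners, with C5-Ha at 1.11 Å (bond order 0.90), C9-Hb at 1.12 Å (0.91), Ha-Hb at 1.67 Å (0.02), C5-N6 at 1.90 Å (0.12). At 97% of that stretch the path is not yet at its end: the energy there lies 63.3 kcal/mol above the minimum at the product end of the path. The whole path carries a reaction energy of -63.3 kcal/mol in electronic energy between the minima at the two ends of the path at B3LYP-D3(BJ)/def2-SVP in the gas phase.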